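`CC(=O)[C:5]#[N+:1][O-:3].CO/[CH:7]=[CH:4]/[N+](=O)[O-]`

Two new bonds have to be made here: C5-C4 forms and O3-C7 forms, joining the two ends of the chain C5, N1, O3 to the two carbons of an alkene. In the same step, C5-N1 drops to a double bond and C4-C7 drops to a single bond. Nothing is cut outright: every atom joined in the starting materials stays joined in the product.

One starting material is acetyl nitrile oxide, `CC(=O)[C:5]#[N+:1][O-:3]`. Reading from the left, there is a methyl group, a ketone carbonyl, then C5, triple-bonded to N1, and N1 carries O3. As drawn, N1 has the positive charge and O3 the negative one. C5 has no hydrogen, and its one substituent is the acetyl group.

The other starting material is `CO/[CH:7]=[CH:4]/[N+](=O)[O-]`, an alkene with one hydrogen and one substituent on each carbon. C7 carries the methoxy group, attached through its oxygen, and C4 carries the nitro group, attached through its nitrogen. These two groups stand on opposite sides of the double bond, the E arrangement as drawn. O3 and N1 carry no other group.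

The product is `CO[C@H:7]1[O:3][N:1]=[C:5](C(C)=O)[C@@H:4]1[N+](=O)[O-]`, an isoxazoline. Its ring has five atoms, running O3, N1, C5, C4, C7 and back to O3, and the formal charges drawn on N1 and O3 are gone. The acetyl group stays on C5, which is now a ring carbon double-bonded to N1. The nitro group stays on C4, next to C5. The methoxy group stays on C7, which sits beside the ring oxygen O3 and so carries two oxygens. C4 and C7 each keep one hydrogen, and each is drawn as a stereocentre with a defined configuration. The acetyl, nitro and methoxy groups are themselves unchanged as drawn.

A card of this reaction's class is counted over 37 reactions that we have computed ourselves, each with a path that joins its two ends; each is, as drawn, a 1,3-dipolar cycloaddition of a nitrile oxide to an alkene; all of them pair a nitrile oxide with an (E)-1,2-disubstituted alkene, and have 13 to 16 non-hydrogen atoms in all. The level is ωB97M-V/def2-TZVP//B3LYP-D3(BJ)/def2-SVP in the gas phase, the energies are electronic, and a barrier counts from the separated molecules. From 8.7 kcal/mol to 14.1 kcal/mol run the middle eight tenths of the card's barriers; the median of all is 11.5 kcal/mol. How far such an estimate carries, the members show: left out in turn and given the median of the others, they are missed by 1.8 kcal/mol on the mean; for 65% of them the estimate lies within two kcal/mol. For this reaction the estimate, the median of the other members, is 11.5 kcal/mol. The barrier from the calculation itself is 11.4 kcal/mol. This barrier lies inside the span in which eight of ten of the card's barriers lie. The estimate came out 0.1 kcal/mol too high, a miss smaller than the card's mean error of 1.8 kcal/mol. At the saddle point, C5-C4 measures 2.10 Å to 2.23 Å in eight of ten of the card's reactions, 2.18 Å by the card's estimate and 2.20 Å in the calculation; O3-C7 measures 2.22 Å to 2.42 Å in eight of ten of the card's reactions, 2.31 Å by the card's estimate and 2.31 Å in the calculation. The saddle point is early, judged by how far the bond changes have come.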